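Study notes on one step, for later. Begin with what the forecaster could see: the structures, the bonds that change, the level, the medium and what was asked. What it could not see: any number from the calculation. The step as drawn: `FC(F)[CH2:1][OH:9].CC[C:3](C(F)(F)F)=[O:6]>>FC(F)[CH:1]=[O:9].CC[C@H:3](C(F)(F)F)[OH:6]`.

The step drawn here, read from left to right, is an uncatalysed transfer of two hydrogens from an alcohol to a carbonyl group.

Partner A is `[OH:9][CH2:1]C(F)F`, which bears C1, H1, H9 and O9, and partner B is `CC[C:3](=[O:6])C(F)(F)F`, which bears C3 and O6. Reading the drawing, H1 moves from C1 to C3 and H9 moves from O9 to O6. H1-C3 and H9-O6 form, while H1-C1 and O9-H9 break. C1-O9 rises to a double bond and C3-O6 drops to a single bond. C1 carries a difluoromethyl group, and C3 carries a trifluoromethyl group and an ethyl group.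

The forecaster pictured the two partners held in place only by the contact of H9 with O6, with no metal there to hold the two oxygens. The forecaster expected this step to be hard in itself, with H1 crossing from C1 to C3 and scant charge stabilisation on the way. It reasoned that the trifluoromethyl group on C3 would make partner B a strong acceptor of H1. It reasoned that the difluoromethyl group on C1 would make partner A a poor donor of H1. The forecaster reasoned that the two sides would lie roughly level in energy, so that the transition state should sit near the middle of the path. It expected H1-C3 to be a stretched partial bond there, and it expected H9 to be only partly moved, with O9-H9 stretched and O6 already drawing the proton. The forecaster judged that the barrier would come from the intrinsic difficulty of the shift, the help from the trifluoromethyl group and the hindrance from the difluoromethyl group.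

Now the calculation, geometry before energy. H1 starts on C1, with H1-C1 measuring 1.11 Å at the reactant end of the path, and the saddle point has H1-C1 measuring 1.33 Å at the transition state. On the receiving carbon, the product end has H1-C3 measuring 1.11 Å at the product end of the path, and the saddle point has H1-C3 measuring 1.36 Å at the transition state. The forecast of 1.40 Å for H1-C3 came out 0.04 Å too long, which counts as a hit.

H9 starts on O9, with O9-H9 measuring 0.97 Å at the reactant end of the path, and the saddle point has O9-H9 measuring 1.22 Å at the transition state. The forecast of 1.15 Å for O9-H9 came out 0.07 Å too short, which counts as a hit. On the receiving oxygen, the optimised saddle point has H9-O6 measuring 1.17 Å, and the product end has H9-O6 measuring 0.97 Å at the product end of the path.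

How far has each bond come? The charges are IAO charges and the bond orders are of Wiberg's kind, in the IAO basis, at B3LYP-D3(BJ)/def2-SVP. The bond order of H1-C3 at the transition state, 0.44, and that of H9-O6, 0.46, are about the same, and the bond order of H1-C1 at the transition state, 0.47, is larger than that of O9-H9, 0.40. The two carbon-oxygen bonds appear as C1-O9 with a bond order of 1.34 at the transition state and C3-O6 with a bond order of 1.31. H1-C3 has made 48% of its change in bond order, and H1-C1 has made 49% of its change in bond order. H9-O6 has made 54% of its change in bond order, and O9-H9 has made 53% of its change in bond order. The four forming and breaking bonds have made 51% of their change in bond order on average. The blind forecast that the transition state would be central holds: the transition state is central. At the transition state, H1-C1 and H1-C3 are about equally far along, and at the transition state, H9-O6 and O9-H9 are about equally far along. The path has a single stage, and along the path H9-O6 and H1-C3 change together.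

Next, energy. Here the level is ωB97M-V/def2-TZVP//B3LYP-D3(BJ)/def2-SVP in the gas phase, energies are told in enthalpy and a barrier is measured from the separated molecules, save where something else is named. Between the two sides the calculation has a reaction energy of 3.8 kcal/mol between the separate, relaxed molecules of the two sides, in enthalpy at ωB97M-V/def2-TZVP//B3LYP-D3(BJ)/def2-SVP in the gas phase. At this level, the step comes out more uphill than the forecaster's guess of two sides roughly equal in energy.

What does reaching the saddle point cost each partner? The electronic distortion energy of partner B at B3LYP-D3(BJ)/def2-SVP in the gas phase, 18.4 kcal/mol, is smaller than that of partner A, 51.5 kcal/mol. The 51.5 kcal/mol of electronic energy to distort partner A, the 18.4 kcal/mol of electronic energy to distort partner B and the electronic interaction energy of -48.6 kcal/mol between them add up to the barrier of 21.3 kcal/mol in electronic energy above the separated molecules at B3LYP-D3(BJ)/def2-SVP in the gas phase.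

Two continuum settings come next. Going from the gas phase to the SMD (solvation model based on density) continuum model of toluene at B3LYP-D3(BJ)/def2-SVP, in electronic energy, raises the barrier, counted from the separated molecules, by 1.4 kcal/mol. Going from the gas phase to the SMD (solvation model based on density) continuum model of acetonitrile at B3LYP-D3(BJ)/def2-SVP, in electronic energy, raises the barrier, counted from the separated molecules, by 2.0 kcal/mol.

Last, the barrier itself, method by method. On the geometries optimised at B3LYP-D3(BJ)/def2-SVP, the saddle point's and those of the minima on both sides, the barrier in enthalpy above the separated molecules in the gas phase comes to 17.5 kcal/mol at B3LYP-D3(BJ)/def2-SVP, 26.5 kcal/mol at B3LYP/6-31G(d), 25.6 kcal/mol at B3LYP-D3(BJ)/def2-TZVP, 27.6 kcal/mol at M06-2X/def2-TZVP and 28.5 kcal/mol at ωB97M-V/def2-TZVP. The blind forecast of 33.0 kcal/mol for the barrier in enthalpy above the separated molecules at ωB97M-V/def2-TZVP//B3LYP-D3(BJ)/def2-SVP in the gas phase came out 4.5 kcal/mol too high.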